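`[H]/[O+:4]=[C-:9]/[C:5]1(O)C(=C)O[C:7]1=O`

As drawn, C5 bears a hydroxyl group and a two-atom side chain of C9 and O4, and its ring neighbour C7 bears a carbonyl oxygen: `[H]/[O+:4]=[C-:9]/[C:5]1(O)C(=C)O[C:7]1=O>>C=C1O[C:7](=O)[C:9]([OH:4])=[C:5]1O`. The steps of one class all share one pattern of changing bonds between the same elements; in this step a carbon-carbon bond forms, a carbon-carbon bond breaks, a carbon-carbon single bond becomes a double bond and a carbon-oxygen double bond becomes a single bond; the members are steps that start from one molecule, taken from a public data set and computed anew. The sorting looks at the changing bonds and at which of them share an atom, at nothing beyond in the molecule; the members hold up to 10 non-hydrogen atoms.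

What is the reactant? It is a four-membered ring ester, built from C5, C7, the ring oxygen on C7 and a ring carbon that bears an exocyclic methylene group. In the side chain, C9 is doubly bonded to O4, and O4 bears the hydrogen. O4 has a formal positive charge and C9 a formal negative one.

Which bonds change? C7-C9 forms and C7-C5 breaks, so C7 passes from C5 to C9. C9-O4 drops to a single bond, and C5-C9 rises to a double bond. At the saddle point C5, C7 and C9 form a three-membered ring, and O4 lies outside it.

What is new in the product? It has a five-membered ring in which C9 stands between C5 and C7. C9 now bears O4 as a hydroxyl group, and neither atom carries a formal charge.

On geometries from B3LYP-D3(BJ)/def2-SVP throughout: electronic energies in the gas phase, with barriers from the minimum at the reactant end of the path. Between M06-2X/def2-TZVP and ωB97M-V/def2-TZVP this step's barrier moves by +0.8 kcal/mol: from 5.0 kcal/mol to 5.8 kcal/mol. Of its class 62 steps are computed alike: for them that move has a median of +1.8 kcal/mol, and eight of ten lie between +1.2 kcal/mol and +3.1 kcal/mol: this step lies under the lower end of that span. With the median of the class added, the barrier at M06-2X/def2-TZVP met the one at ωB97M-V/def2-TZVP within 1.3 kcal/mol in eight of ten or more of the counted steps; the same sum and allowance serve for a next step computed alike. Taken as it is, this step's barrier at M06-2X/def2-TZVP misses the one at ωB97M-V/def2-TZVP by 0.8 kcal/mol; with the median added it reads 6.8 kcal/mol and misses by 1.0 kcal/mol: within the allowance; on this step the median added makes the miss larger, not smaller; the allowance is the longer of the span's two sides from the median, so a step beyond the end nearer the median can still lie within the allowance. This step is one of the 62 steps counted.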